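Look at the reactant `C[CH:5](C)[CH2:2][NH:4][CH:1](N)[OH:6]` and note what sits where. C1 carries a hydroxyl group through O6, a free amino group, and the nitrogen N4. N4 is joined to the methylene carbon C2, and C2 is joined to C5, a carbon that bears two methyl groups. The hydroxyl hydrogen is H6. Now look at the products: `N[CH:1]=[O:6]`, `C[CH2:5]C` and `[CH2:2]=[NH:4]`. What must happen to the bonds? O6-H6 breaks, C1-N4 breaks, C5-C2 breaks, and C5-H6 forms. C1-O6 rises to a double bond, and C2-N4 rises to a double bond. The six reacting atoms close a ring of six at the transition state, and one molecule becomes three.

What would you say with only these structures before you? The forecaster reasoned that a saturated carbon with two methyl groups is a poor place to deliver a hydrogen. It thought that C5 could accept H6 only once its bond to C2 had stretched. The push should therefore come from the oxygen side, so O6-H6 was expected to loosen before C5-H6 closes. The forecaster pictured a single electronic push round the ring, so it expected one transition state and one stage. The forecaster argued that three single bonds break against one that forms, so the transition state should be late. Cutting a carbon-carbon bond to a plain alkyl fragment was expected to be costly, and the barrier was guessed accordingly.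

Now walk the path from the reactant end. Two conventions before you start. On energies: unless something else is named, an energy here is an electronic energy at B3LYP-D3(BJ)/def2-SVP in the gas phase, and a barrier is counted from the minimum at the reactant end of the path. On bonds: by bond order is meant the Wiberg bond order in the IAO basis.

Where do the four bonds stand at a point in the opening part of the stretch? Keep your eye on the gap between C5 and H6 and on the link from C5 to C2: 24% into the stretch of the path in which the bonds change, the electronic energy at B3LYP-D3(BJ)/def2-SVP in the gas phase stands at 41.3 kcal/mol above the minimum at the reactant end of the path; C5-H6 is 1.74 Å long (bond order 0.08), O6-H6 is 0.97 Å long (0.75), C1-N4 is 1.48 Å long (0.94), C5-C2 is 2.09 Å long (0.72).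

Where does the top of the path come? In the calculation, the transition state comes at 45% of the stretch of the path in which the bonds change. For the height of that top, the path itself shows a barrier of 65.6 kcal/mol in electronic energy above the minimum at the reactant end of the path at B3LYP-D3(BJ)/def2-SVP in the gas phase. A single-point energy on the same geometries yields a barrier of 70.7 kcal/mol in electronic energy above the minimum at the reactant end of the path at ωB97M-V/def2-TZVP//B3LYP-D3(BJ)/def2-SVP in the gas phase. On the height, the blind forecast of 55.0 kcal/mol for the barrier in electronic energy above the minimum at the reactant end of the path at B3LYP-D3(BJ)/def2-SVP in the gas phase was 10.6 kcal/mol too low. As to the place of the saddle point, the blind forecast that the transition state would be late does not hold: judged by how far the bond changes have come, the transition state is central.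

Which bond is the one to watch at the summit? It is the link between C1 and N4: at the transition state, C5-C2 is further along than C1-N4. For the path as a whole, along the path C1-N4 lags behind C5-C2.

And the hydrogen, does it let go of oxygen and then travel? O6-H6 is half changed at 42% of the stretch of the path in which the bonds change, and C5-H6 is half changed at 44% of that stretch. Concerning that pair, the blind forecast that O6-H6 would change before C5-H6 along the path does not hold: along the path O6-H6 and C5-H6 change together.

How many stages does all this make? The forecast that the path would run in one stage holds: along the path the bonds change in one stage.

Now go beyond the summit and look at what still ties the fragments to one another. Read the C1-N4 entry with care: 75% into the stretch of the path in which the bonds change, the electronic energy at B3LYP-D3(BJ)/def2-SVP in the gas phase stands at 45.1 kcal/mol above the minimum at the reactant end of the path; C5-H6 is 1.09 Å long (bond order 0.87), O6-H6 is 1.86 Å long (0.05), C1-N4 is 1.89 Å long (0.35), C5-C2 is 2.68 Å long (0.02).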